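`Fc1cccc(-c2cc[c:9]([N:7]=[N+:2]=[N-:3])[n:5]c2)c1`

Notes for later, so I can rebuild this step from the drawing. The azide group stands on C9, and the ring nitrogen N5 is the direct neighbour of C9 in the pyridine ring. The chain runs C9, N7, N2, N3, with N3 at its free end. As drawn, N2 carries the plus charge and N3 the minus charge. On the carbon para to C9 stands a meta-fluorophenyl group, outside the set of labelled atoms.

The reaction as drawn: `Fc1cccc(-c2cc[c:9]([N:7]=[N+:2]=[N-:3])[n:5]c2)c1>>Fc1cccc(-c2cc[c:9]3[n:7][n:2][n:3][n:5]3c2)c1`

The step drawn here, read from left to right, is an azide-tetrazole ring closure.

The one new bond is N5-N3, and it closes a ring. The product has a five-membered ring fused onto the six-membered ring, and neither side of that ring carries a formal charge as drawn.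

The saddle point and the minima on both sides were optimised at B3LYP-D3(BJ)/def2-SVP. Every other level here is a single point on those geometries. Two questions stay open for me. How high is the barrier at each level? And what sign does the reaction energy carry at each one?

The level is B3LYP-D3(BJ)/def2-SVP in the gas phase and the energies are given in electronic energy, unless something else is named; a barrier is counted from the reactant at its lowest located minimum. To reach the ring form, the step has to pass a barrier in electronic energy above the reactant at its lowest located minimum at B3LYP-D3(BJ)/def2-SVP in the gas phase that comes to 20.8 kcal/mol. Now the single points, one level after another. The first of them returns a barrier in electronic energy above the reactant at its lowest located minimum at B3LYP/def2-SVP//B3LYP-D3(BJ)/def2-SVP in the gas phase that comes to 21.4 kcal/mol. A change of basis set alone yields a barrier in electronic energy above the reactant at its lowest located minimum at B3LYP-D3(BJ)/def2-TZVP//B3LYP-D3(BJ)/def2-SVP in the gas phase that comes to 20.6 kcal/mol. A new functional and a new basis set at once come next, with a barrier in electronic energy above the reactant at its lowest located minimum at M06-2X/6-31G(d)//B3LYP-D3(BJ)/def2-SVP in the gas phase that comes to 21.3 kcal/mol. The fourth single point has a barrier in electronic energy above the reactant at its lowest located minimum at ωB97X-D/6-311+G(d,p)//B3LYP-D3(BJ)/def2-SVP in the gas phase that comes to 21.2 kcal/mol. The final one gives a barrier in electronic energy above the reactant at its lowest located minimum at ωB97M-V/def2-TZVP//B3LYP-D3(BJ)/def2-SVP in the gas phase that comes to 20.2 kcal/mol.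

Now the two ends of the step, in the same order of levels. The optimisation level has a 1.9 kcal/mol reaction energy in electronic energy between the separate, relaxed molecules of the two sides at B3LYP-D3(BJ)/def2-SVP in the gas phase. The first single point has a 2.7 kcal/mol reaction energy in electronic energy between the separate, relaxed molecules of the two sides at B3LYP/def2-SVP//B3LYP-D3(BJ)/def2-SVP in the gas phase. With the change of basis set I note a 1.8 kcal/mol reaction energy in electronic energy between the separate, relaxed molecules of the two sides at B3LYP-D3(BJ)/def2-TZVP//B3LYP-D3(BJ)/def2-SVP in the gas phase. The third single point has a -4.5 kcal/mol reaction energy in electronic energy between the separate, relaxed molecules of the two sides at M06-2X/6-31G(d)//B3LYP-D3(BJ)/def2-SVP in the gas phase. The fourth has a -2.9 kcal/mol reaction energy in electronic energy between the separate, relaxed molecules of the two sides at ωB97X-D/6-311+G(d,p)//B3LYP-D3(BJ)/def2-SVP in the gas phase. The final one has a -4.1 kcal/mol reaction energy in electronic energy between the separate, relaxed molecules of the two sides at ωB97M-V/def2-TZVP//B3LYP-D3(BJ)/def2-SVP in the gas phase.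

Then the shifts of the barrier, again level by level. For the first single point, set against B3LYP-D3(BJ)/def2-SVP, B3LYP/def2-SVP//B3LYP-D3(BJ)/def2-SVP moves the barrier, counted from the reactant at its lowest located minimum, by 0.7 kcal/mol, which counts as about the same, both in electronic energy in the gas phase. For the change of basis set, set against B3LYP-D3(BJ)/def2-SVP, B3LYP-D3(BJ)/def2-TZVP//B3LYP-D3(BJ)/def2-SVP moves the barrier, counted from the reactant at its lowest located minimum, by 0.1 kcal/mol, which counts as about the same, both in electronic energy in the gas phase. For the third single point, set against B3LYP-D3(BJ)/def2-SVP, M06-2X/6-31G(d)//B3LYP-D3(BJ)/def2-SVP moves the barrier, counted from the reactant at its lowest located minimum, by 0.6 kcal/mol, which counts as about the same, both in electronic energy in the gas phase. For the fourth, set against B3LYP-D3(BJ)/def2-SVP, ωB97X-D/6-311+G(d,p)//B3LYP-D3(BJ)/def2-SVP moves the barrier, counted from the reactant at its lowest located minimum, by 0.4 kcal/mol, which counts as about the same, both in electronic energy in the gas phase. And for the final one, set against B3LYP-D3(BJ)/def2-SVP, ωB97M-V/def2-TZVP//B3LYP-D3(BJ)/def2-SVP moves the barrier, counted from the reactant at its lowest located minimum, by 0.5 kcal/mol, which counts as about the same, both in electronic energy in the gas phase.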